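`N#CCC[CH2:1][OH:7]`

Both reactions remove a hydrogen molecule from a primary alcohol, and both start from a carbinol carbon, C1, that bears the hydroxyl oxygen O7. In the 2-cyanoethyl member, `N#CCC[CH2:1][OH:7]`, C1 is joined to a chain of two methylene groups that ends in a cyano group. In the amino(cyano)methyl member, `N#C[C@@H](N)[CH2:1][OH:7]`, the carbon next to C1 carries a cyano group and an amino group. The change therefore sits next to a reacting atom and not on one. In each case C1-H1 breaks, O7-H7 breaks, and the two hydrogen atoms join as the H7-H1 bond forms, the four reacting atoms making a ring of four atoms at the transition state; the aldehydes left are `N#CCCC=O` and `N#C[C@@H](N)C=O`.

The forecaster pictured H1 leaving with some hydride character, so that C1 would take on partial positive charge. It reasoned that groups pulling electron density away from C1 should make the step more difficult. The distant cyano group of the 2-cyanoethyl member was expected to reach C1 only weakly. In the other member the forecaster thought that both the cyano group and the amino group would withdraw inductively from the position beside C1. The forecaster argued that a contact between the amino nitrogen and H7 could settle the reactant and would have to be given up on the way. The forecaster expected the 2-cyanoethyl member to have the lower barrier.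

For the energies, what follows is electronic energy at ωB97M-V/def2-TZVP on geometries from B3LYP-D3(BJ)/def2-SVP in the gas phase wherever nothing else is named, with each barrier counted from the minimum at the reactant end of the path. On the order of the two members, the blind forecast that the 2-cyanoethyl member would have the lower barrier holds: the barrier in electronic energy above the minimum at the reactant end of the path at ωB97M-V/def2-TZVP//B3LYP-D3(BJ)/def2-SVP in the gas phase for the 2-cyanoethyl member, 90.3 kcal/mol, is lower than that for the amino(cyano)methyl member, 97.9 kcal/mol. The barrier in electronic energy above the minimum at the reactant end of the path at ωB97M-V/def2-TZVP//B3LYP-D3(BJ)/def2-SVP in the gas phase of the amino(cyano)methyl member lies 7.6 kcal/mol above that of the 2-cyanoethyl member. As to the size of the gap, the blind forecast of 2.0 kcal/mol for the gap by which the 2-cyanoethyl member would lie below the other, both barriers taken in electronic energy above the minimum at the reactant end of the path at ωB97M-V/def2-TZVP//B3LYP-D3(BJ)/def2-SVP in the gas phase, came out 5.6 kcal/mol too small.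

The transition states come next, bond by bond. C1 is the reacting atom beside the varied group, and for its bond to hydrogen the optimised structures show that C1-H1 at the transition state of the 2-cyanoethyl member, 1.47 Å, and that bond at the transition state of the amino(cyano)methyl member, 1.49 Å, are about the same. On the oxygen side, O7-H7 at the transition state of the 2-cyanoethyl member, 1.39 Å, and that bond at the transition state of the amino(cyano)methyl member, 1.38 Å, are about the same. For the new bond between the hydrogen atoms, H7-H1 at the transition state of the 2-cyanoethyl member, 1.01 Å, and H1-H7 at the transition state of the amino(cyano)methyl member, 1.02 Å, are about the same.

How far each bond has come is told by bond orders; the bond orders are of Wiberg's kind, in the IAO basis, at B3LYP-D3(BJ)/def2-SVP. At the transition state of the 2-cyanoethyl member, H7-H1 is less advanced than C1-H1, and at the transition state of the 2-cyanoethyl member, O7-H7 is further along than H7-H1. In the second member C1-H1 is further along than H1-H7 at the transition state of the amino(cyano)methyl member, and at the transition state of the amino(cyano)methyl member, H1-H7 is less advanced than O7-H7. Averaged over the bonds, the mean share of their change in bond order that the three forming and breaking bonds have made at the transition state of the 2-cyanoethyl member, 55%, and that at the transition state of the amino(cyano)methyl member, 55%, are about the same. On the evenness of the change, the synchronicity at the transition state of the 2-cyanoethyl member, 0.74, and that at the transition state of the amino(cyano)methyl member, 0.74, are about the same. In position along the path, the transition state is central in both members. At the product end of the step, the reaction energy in electronic energy between the minima at the two ends of the path at ωB97M-V/def2-TZVP//B3LYP-D3(BJ)/def2-SVP in the gas phase for the 2-cyanoethyl member, 24.4 kcal/mol, is lower than that for the amino(cyano)methyl member, 29.5 kcal/mol.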